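Look at the reacting atoms in this step, and at the groups they carry: `CC[CH:3]=[N+:7]=[N-:8].CC[C:6](C)=[S:5]>>CC[C@H:3]1[N:7]=[N:8][C@:6](C)(CC)[S:5]1`.

The step drawn here, read from left to right, is a 1,3-dipolar cycloaddition of a diazo compound to a thiocarbonyl group.

What do you see at the carbon end of the diazo compound? C3 carries an ethyl group and one hydrogen, and a double bond joins it to N7. N7 bears a formal plus charge, and the terminal N8 bears a formal minus charge. And the second molecule? Its thiocarbonyl carbon, C6, carries a methyl group and an ethyl group, and a double bond joins it to S5; this molecule has no formal charges.

What do you find on the right? You find one molecule, the product `CC[C@H:3]1[N:7]=[N:8][C@:6](C)(CC)[S:5]1`, with no formal charges. Its ring has five atoms: C3, S5, C6, N8 and N7. Which bonds are new? Two bonds form: C3-S5 joins the diazo carbon to the sulfur, and N8-C6 joins the terminal nitrogen to the thiocarbonyl carbon. What has become of the old double bonds? C3-N7 drops to a single bond, and S5-C6 drops to a single bond. And what about C3 and C6 themselves? Each is a stereocentre in the product, and the drawing specifies the configuration at both.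

The level is B3LYP-D3(BJ)/def2-SVP in the gas phase, for geometries and harmonic frequencies too; a reaction energy here is the product side's energy less the reactant side's, taken between the separate, relaxed molecules of the two sides; in this class two molecules become one; 298.15 K, every species an ideal gas at 1 atm.

The electronic reaction energy of this step, -34.7 kcal/mol, becomes -15.4 kcal/mol in free energy: the correction amounts to +19.3 kcal/mol.

Two molecules end as one, so free motion has turned into vibration: the entropy term alone comes to +16.4 kcal/mol; the rest of the correction, +2.9 kcal/mol, is zero-point energy and thermal enthalpy.

Across all classes, over 22,021 computed steps in which two molecules become one (none larger than 28 non-hydrogen atoms), the median of the corrections is +18.1 kcal/mol and four in five fall between +16.1 kcal/mol and +19.7 kcal/mol; for a step whose class is not counted, that gives: electronic reaction energy plus 18.1 kcal/mol, margin 2.0 kcal/mol. That margin comes from the classes counted, most of them cycloadditions, and does not hold for every class: many steps that join two molecules add only about 15 kcal/mol.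

Within the class, over 71 counted steps, the correction has its median at +17.6 kcal/mol; +16.5 kcal/mol to +18.5 kcal/mol holds four of five; this step's own correction lies over that range.

With the class known, add 17.6 kcal/mol to a further step's electronic reaction energy to get the one in free energy, with a margin of 1.1 kcal/mol (how far that range reaches from its median); both margins are on the correction between the two kinds of energy, neither on the level's own error.

This step by the coarser rule: -16.6 kcal/mol, against -15.4 kcal/mol from the calculation, a gap of 1.2 kcal/mol, inside that rule's margin of 2.0 kcal/mol.

The class's rule yields -34.7 kcal/mol plus 17.6 kcal/mol, that is -17.1 kcal/mol, and leaves 1.7 kcal/mol to the computed -15.4 kcal/mol: outside the class's margin of 1.1 kcal/mol; on this step the rule by the count of molecules is the closer of the two.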